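How high is the barrier to turning the amide bond in each of these molecules, and how do the barriers rank? The answer starts from the drawings. OrbMol v2 (a neural network potential) produced both energies and geometries.

The first drawing is `c1ccc(Cc2cn[c:6]([NH:5][C:4](=[O:1])[c:3]3n[nH]c4ccccc43)s2)cc1`, compound P. Its carbonyl carbon C4 is joined through C3 to an indazole ring system, and N5 carries H5 and C6 of a thiazole ring, which has a benzyl group at its far end.

The second drawing is `Cc1n[c:9]([NH:10][C:8]([C@@H:7](Cl)c2ccccc2)=[O:11])c(C)c(C)c1O`, compound Q. Here C8 is joined to C7, a stereocentre carrying chlorine and a phenyl ring, while N10 carries H10 and C9 of a pyridine ring decorated with methyl groups and a hydroxyl group.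

The third drawing is `CSc1ccc[c:17]([N:19]([CH2:14]C(=O)[NH:18]C2CCCC2)[C:16](=[O:13])[c:15]2cc3ccc(C(F)(F)F)cc3n2C)c1`, compound R. Its nitrogen N19 carries no hydrogen: it is bonded to C16, to C17 of a benzene ring with a methylsulfanyl group, and to C14, which leads to a second amide whose nitrogen holds H18 and a cyclopentyl ring. C16 is joined through C15 to an indole with a methylated ring nitrogen and a trifluoromethyl group.

Each shows a rotation about the carbon-nitrogen bond in an N-aryl amide. The bonded atoms stay the same throughout, and the geometry tells the story of each turn.

The side of O1 of compound P is held by C6 in the starting form and by H5 in the final form. C4-N5 of compound P moves from 1.36 Å through 1.44 Å at the top of the barrier to 1.38 Å. N5-C6 of compound P turns as well on the way, and a turn about C4-C3 of compound P comes with the motion.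

The side of O11 of compound Q is held by C9 in the starting form and by H10 in the final form. C8-N10 of compound Q moves from 1.36 Å through 1.44 Å at the top of the barrier to 1.37 Å. The group joined through C9-N10 of compound Q turns as well, and a turn about C8-C7 of compound Q comes with the motion.

In the starting form C14 of compound R stands on the side of O13, and in the final form C17 does. C16-N19 of compound R reads 1.43 Å at the top of the barrier, against 1.38 Å in the starting form and 1.39 Å in the final form. The distance H18···O13 of compound R moves from 3.3 Å through 2.1 Å at the top of the barrier to 2.6 Å. A turn about C17-N19 of compound R comes with the motion, and a turn about C16-C15 of compound R comes with the motion.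

OrbMol v2 aims to copy ωB97M-V/def2-TZVPD. The energies come next, in the order of the drawings.

Gas-phase electronic energy is meant, measured from the starting form. The computation finds a barrier of 20.0 kcal/mol for compound P. A single starting conformer stands behind each barrier. The end of compound P lies 9.7 kcal/mol above the start. The same reading gives a barrier of 14.5 kcal/mol for compound Q. Counted from the start, the final form of compound Q is 1.6 kcal/mol higher. The third drawing takes a climb of 9.5 kcal/mol to the saddle point for compound R. The end of compound R lies 4.1 kcal/mol above the start. Each molecule has a single computed saddle point here, and others may exist.

Set side by side, these figures settle the question of rank. Ranked by rising barrier: compound R, compound Q, compound P. Compound P has an indazole on its carbonyl carbon, compound Q a chlorinated benzylic carbon, and compound R an indole. The molecules differ in more than the groups beside the axis.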